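Seeing the two structures, the forecaster thought that neither molecule would serve as a good donor. The step is drawn as `CC(=O)[C:1]#[N+:8][O-:3].C[C:7](C)=[CH:4]C(=O)C(F)(F)F>>CC(=O)[C:1]1=[N:8][O:3][C:7](C)(C)[C@@H:4]1C(=O)C(F)(F)F`. The step drawn here, read from left to right, is a 1,3-dipolar cycloaddition of a nitrile oxide to an alkene. Partner A is `CC(=O)[C:1]#[N+:8][O-:3]`, which bears C1, O3 and N8, and partner B is `C[C:7](C)=[CH:4]C(=O)C(F)(F)F`, which bears C4 and C7. As drawn, C1 carries the acetyl group, C4 carries the trifluoroacetyl group and a hydrogen, and C7 carries two methyl groups. C1-C4 and O3-C7 form, which closes a five-membered ring, and C4-C7 drops to a single bond while C1-N8 drops from a triple to a double bond.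

The forecaster reasoned that the acetyl group would lower the electron density of one molecule and that the trifluoroacetyl group would do the same to the other. The frontier-orbital gap should then be wide, and the barrier should go up with it. The forecaster expected the two methyl groups on C7 to oppose the arrival of the oxygen as well. It concluded that these effects would push the barrier to a definite figure above the complex of the two molecules. For the lengths, the forecaster judged that C4 would be the less hindered terminus, mistook it for the more electrophilic one, which in this enone is the β carbon C7, and concluded that C1-C4 should be the shorter contact at the transition state. The two methyl groups and the habit of the oxygen terminus to trail should keep O3-C7 the longer contact. The forecaster pictured each new bond as partly formed and the pi systems as partly disrupted, and it concluded that the transition state would stand in the middle of the path.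

In the calculation, the path has a single stage. The optimised geometry has C1-C4 at 2.23 Å at the transition state. The forecast of 2.15 Å for C1-C4 is 0.08 Å shorter than the calculated value and counts as a hit. The bond closing at the other end of the ring stands with O3-C7 at 2.43 Å, and the forecast of 2.45 Å for O3-C7 is 0.02 Å longer than the calculated value and counts as a hit. The finished ring has C1-C4 at 1.50 Å at the product end of the path and O3-C7 at 1.49 Å.

By bond order is meant the Wiberg bond order in the IAO basis, by charge the IAO charge, at B3LYP-D3(BJ)/def2-SVP. In these terms the transition state shows C1-C4 with a bond order of 0.25 at the transition state and O3-C7 with a bond order of 0.17. The same structure has C1-N8 with a bond order of 2.06, C4-C7 with a bond order of 1.52 and N8-O3 with a bond order of 1.45. Of the new bonds, C1-C4 has made 26% of its change in bond order, and O3-C7 has made 20% of its change in bond order. On average the two forming bonds stand at 23% of their change in bond order, with a synchronicity of 0.86 at the transition state. The blind forecast that the transition state would be central does not hold: the transition state is early.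

The two ends of partner A begin with a charge of -0.07 e on C1 at the reactant end of the path and a charge of -0.33 e on O3. Its atoms then stand with a charge of 0.00 e on C1 at the transition state and a charge of -0.30 e on O3. Partner B begins with a charge of -0.25 e on C4 at the reactant end of the path and a charge of 0.13 e on C7. Its atoms then stand with a charge of -0.24 e on C4 at the transition state and a charge of 0.13 e on C7. For the orbitals, the gap from the HOMO of partner A to the LUMO of partner B at B3LYP-D3(BJ)/def2-SVP, 5.4 eV, and the gap from the HOMO of partner B to the LUMO of partner A at B3LYP-D3(BJ)/def2-SVP, 5.2 eV, are about the same.

For the energies, the setting, unless another is named: electronic energy, ωB97M-V/def2-TZVP//B3LYP-D3(BJ)/def2-SVP, the gas phase, with a barrier measured from the complex of the two partners. The 16.9 kcal/mol of electronic energy to distort partner A, the 6.7 kcal/mol of electronic energy to distort partner B and the electronic interaction energy of -18.3 kcal/mol between them add up to the barrier of 5.3 kcal/mol in electronic energy above the separated molecules at B3LYP-D3(BJ)/def2-SVP in the gas phase. The whole step carries a -44.2 kcal/mol reaction energy at ωB97M-V/def2-TZVP//B3LYP-D3(BJ)/def2-SVP in the gas phase, in electronic energy, between the minima at the two ends of the path. The climb to the saddle point, finally, comes out as a barrier of 17.5 kcal/mol at ωB97M-V/def2-TZVP//B3LYP-D3(BJ)/def2-SVP in the gas phase, in electronic energy, above the complex of the two partners. The blind forecast of 16.0 kcal/mol for the barrier in electronic energy above the complex of the two partners at ωB97M-V/def2-TZVP//B3LYP-D3(BJ)/def2-SVP in the gas phase lies 1.5 kcal/mol under the calculated value and counts as a hit.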